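Study notes, loss of carbon dioxide from a lactone. The step as drawn: `O=[C:2]1[CH2:1][C@:4](c2ccccc2)(C2CCC2)[O:6]1>>O=[C:2]=[O:6].c1ccc([C:4](C2CCC2)=[CH2:1])cc1`. C4 bears no hydrogen: it carries a phenyl ring and a cyclobutyl ring, and its other two bonds go to O6 and C1. Next to it sits C1, a methylene with two hydrogens, and next to that C2, the carbonyl carbon. C2 carries the unlabelled carbonyl oxygen and is singly bonded to O6, so O6 is the ester oxygen bridging C2 and C4.

Read as a whole, the reactant is a four-membered lactone, with three carbons and one oxygen in the ring. The ring runs C1, C2, O6, C4 and back to C1. C4 is a stereocentre as drawn, and the alkene has no stereocentre there.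

Now the right-hand side: carbon dioxide, `O=[C:2]=[O:6]`, and the alkene `[CH2:1]=[C:4](c1ccccc1)C1CCC1`. Two bonds of the ring break: C1-C2 and C4-O6. That cuts the ring into two fragments of two atoms each, C2 with O6 and C1 with C4. C1-C4 rises to a double bond, which gives the alkene: C1 is its methylene end, and C4 is the end bearing the phenyl and cyclobutyl rings. O6-C2 rises to a double bond, so C2 ends up with two double bonds to oxygen, one to O6 and one to the unlabelled oxygen. The phenyl ring and the cyclobutyl ring stay as they are, and both hydrogens on C1 stay on C1.

So all the bond changes sit in the four ring atoms. How high is the saddle point for this step?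

Each number in a solvent rests on single points at the gas-phase geometries, in electronic energy at B3LYP-D3(BJ)/def2-SVP, and is set against the gas phase; the barrier is counted from the minimum at the reactant end of the path; up to 0.5 kcal/mol counts as about the same. For this step the calculation finds a barrier of 30.6 kcal/mol in the gas phase. In acetonitrile the conductor-like model lowers the barrier by 5.9 kcal/mol and SMD lowers it by 4.8 kcal/mol. In toluene the conductor-like model lowers the barrier by 3.0 kcal/mol and SMD lowers it by 2.3 kcal/mol. Of the two solvents in the conductor-like model, acetonitrile gives the lower barrier, by 2.9 kcal/mol. By charge is meant the IAO charge. The labelled atoms as drawn are C1, the methylene carbon, C2, the carbonyl carbon, C4, the carbon bearing the phenyl and cyclobutyl rings, and O6, the ring oxygen, and at them C1-C2 and C4-O6 break and C1-C4 and O6-C2 rise to double bonds. The labelled atoms bear 0.26 e more charge, whatever its sign, at the transition state than at the reactant end of the path. Take 100 steps computed alike whose labelled atoms bear over 0.10 e more charge, signs aside, at the transition state: acetonitrile in the conductor-like model lowers the barrier in 64 of them, leaves it about the same in 20 and raises it in 16; this step is among the 64 with the lower barrier; in SMD acetonitrile lowers this step's barrier.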